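Let us start with what is drawn on the board. The reactant is `CN[C@H](C#N)CO`, and with labels it is `N#C[C@H:5](CO)[NH:1][CH3:4]`. C5 is a carbon with four different neighbours: the cyano group, a hydroxymethyl group, the amine nitrogen N1 and the hydrogen H5. N1 carries its own hydrogen and a methyl group whose carbon is C4, and H4 is one of the methyl hydrogens. So C5 and C4 both sit on N1, one on each side of it.

The products are `[CH2+:4][NH:1][C:5](=C=[N-])CO` and `[H][H]`. Reading across, C5-H5 breaks, C4-H4 breaks, and H4-H5 forms. No new link between heavy atoms appears. The reacting atoms H5, C5, N1, C4 and H4 make a ring of five atoms at the transition state. In the drawn product C4 bears a formal positive charge and the terminal nitrogen of the former cyano group a formal negative one.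

What would one guess from the structures alone? The forecaster reasoned that H5 should leave like a proton, since C5 carries the cyano group. It reasoned that H4 should leave like a hydride, pushed off by the lone pair on N1. The forecaster judged that a product with separated charges should be costly in the gas phase, so that the transition state would come late. The forecaster argued that the lone pair's push would be available from the start, while loss of H5 would need a positive partner in place. It therefore expected C4-H4 to stretch ahead of the making of H4-H5, and it expected a path in two stages through a single transition state. The forecaster held that metal-free loss of a hydrogen molecule from saturated carbons should be very expensive, and that the charge separation would add to the cost.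

Now we walk the path. We write two conventions on the board: by bond order is meant the Wiberg bond order in the IAO basis, and barriers are counted from the minimum at the reactant end of the path; unless something else is named they are given in electronic energy, in the gas phase, at B3LYP-D3(BJ)/def2-SVP.

We look at the three changing bonds where the stretch opens: at 1% of the stretch of the path in which the bonds change the electronic energy at B3LYP-D3(BJ)/def2-SVP in the gas phase is 18.5 kcal/mol above the minimum at the reactant end of the path, with H4-H5 at 1.64 Å (bond order 0.04), C4-H4 at 1.15 Å (0.91), C5-H5 at 1.26 Å (0.81).

Where does the top lie? For the calculation, the transition state comes at 44% of the stretch of the path in which the bonds change. On its character: the blind forecast that the transition state would be late holds: judged by how far the bond changes have come, the transition state is late. The two bonds to H4 can be set side by side at that place: C4-H4 and H4-H5 are about equally far along at the transition state.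

How high is the top? The calculation gives a barrier of 58.7 kcal/mol in electronic energy above the minimum at the reactant end of the path at B3LYP-D3(BJ)/def2-SVP in the gas phase. Beside it stands a barrier of 68.2 kcal/mol in electronic energy above the minimum at the reactant end of the path at ωB97M-V/def2-TZVP//B3LYP-D3(BJ)/def2-SVP in the gas phase. On the height: the blind forecast of 88.0 kcal/mol for the barrier in electronic energy above the minimum at the reactant end of the path at B3LYP-D3(BJ)/def2-SVP in the gas phase came out 29.3 kcal/mol too high.

Next we ask how the bond changes are spread along the path. On the sequence: the blind forecast that C4-H4 would change before H4-H5 along the path stays open: the calculation does not settle it. On the number of stages: the forecast that the path would run in two stages does not hold: along the path the bonds change in one stage.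

What remains is the product end, where we look at the hydrogen molecule and its distances to the two carbons it left: at 100% of the stretch of the path in which the bonds change the electronic energy at B3LYP-D3(BJ)/def2-SVP in the gas phase is 48.2 kcal/mol above the minimum at the reactant end of the path, with H4-H5 at 0.79 Å (bond order 0.93), C4-H4 at 2.24 Å (0.06), C5-H5 at 2.30 Å (0.05).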